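`FC(F)(F)[C:3]([CH:6]=[CH2:7])=[CH2:1].C1CC1[CH:4]=[O:8]`

The trifluoromethyl group sits on C3, an inner carbon of the diene `FC(F)(F)[C:3]([CH:6]=[CH2:7])=[CH2:1]`. C3 is double-bonded to the methylene end C1, and its neighbour C6, which bears one hydrogen, is double-bonded to the second methylene end, C7. The partner `C1CC1[CH:4]=[O:8]` is an aldehyde: C4 holds one hydrogen and a cyclopropyl group and is double-bonded to O8. The step as drawn is `FC(F)(F)[C:3]([CH:6]=[CH2:7])=[CH2:1].C1CC1[CH:4]=[O:8]>>FC(F)(F)[C:3]1=[CH:6][CH2:7][C@@H:4](C2CC2)[O:8][CH2:1]1`. As drawn, from left to right, this step is a hetero-Diels-Alder reaction of a diene with a heterodienophile. Two bonds form: C7-C4 joins the methylene end C7 to the carbonyl carbon, and C1-O8 joins the other methylene end C1 to the carbonyl oxygen. C4-O8 drops to a single bond, as do C3-C1 and C7-C6, and C6-C3 rises to a double bond. The transition state is exo, with the cyclopropyl group as the reference group. New in the product `FC(F)(F)[C:3]1=[CH:6][CH2:7][C@@H:4](C2CC2)[O:8][CH2:1]1` is a ring of six atoms, five carbons and one oxygen. C4 is now a stereocentre, drawn with one configuration, and bears hydrogen, the cyclopropyl group, C7 and O8; the trifluoromethyl group now stands on C3, a ring carbon of the alkene. Measured from the separated molecules, the two barriers share one level, B3LYP-D3(BJ)/def2-SVP, which also gave geometries and harmonic frequencies; each gas counts as ideal, 1 atm, 298.15 K; in this class two molecules meet at the saddle point. Three terms lead from the electronic barrier to the free energy of activation: zero-point energy, thermal enthalpy, and minus the temperature times the entropy, each as a change. For this step the calculation gives 23.4 kcal/mol in electronic energy and 36.7 kcal/mol in free energy: its correction is +13.3 kcal/mol. Taken alone the entropy term amounts to +12.6 kcal/mol; joining two freely moving molecules into one unit at the saddle point trades translation and rotation for vibration. Four in five of 630 counted steps of the class show a correction from +14.2 kcal/mol to +15.9 kcal/mol, median +15.1 kcal/mol; this step's correction lies under that range. Adding 15.1 kcal/mol to the electronic barrier of each of these steps gave the one in free energy to within 0.9 kcal/mol in at least four cases in five: the margin to keep. Tried on this step: 23.4 kcal/mol and 15.1 kcal/mol add up to 38.5 kcal/mol; the calculation gives 36.7 kcal/mol: 1.8 kcal/mol off, outside the margin.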